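All the forecaster could see was the drawing and the list of bonds that change; it had no energy, no length and no bond order to go on. The drawing is `FC(F)[CH2:4][OH:1].CC(C)/[CH:8]=[N:5]/C>>FC(F)[CH:4]=[O:1].CC(C)[CH2:8][NH:5]C`. The step drawn here, read from left to right, is an uncatalysed transfer of two hydrogens from an alcohol to an imine. Partner A is `[OH:1][CH2:4]C(F)F`, which bears O1, H1, H4 and C4, and partner B is `C/[N:5]=[CH:8]/C(C)C`, which bears N5 and C8. Read off the structures, H1 moves from O1 to N5 and H4 moves from C4 to C8. O1-H1 and H4-C4 break, and H1-N5 and H4-C8 form. C4-O1 rises to a double bond and C8-N5 drops to a single bond. A difluoromethyl group stands on C4, an isopropyl group on C8 and a methyl group on N5.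

The forecaster reasoned from the groups next to the reacting atoms. It reasoned that the difluoromethyl group would pull electron density away from C4. It thought H4 would then be a poorer hydride and that the new carbonyl would be less stable than an ordinary aldehyde. Both effects were expected to raise the barrier above that of a simple alkanol. The isopropyl group on C8 and the methyl group on N5 were thought to be mildly electron-releasing. That should blunt the electrophilicity of C8 and add a little to the cost. The forecaster reasoned that the fluorine substitution would push the barrier further up. From all this it inferred a figure for the barrier. The forecaster judged the step to be at best thermoneutral and probably somewhat uphill. It concluded that the transition state should be central. The forecaster pictured H1-N5 and H4-C4 both stretched at the transition state, clearly between bonded and broken.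

Now the calculation. What follows is electronic energy at ωB97M-V/def2-TZVP on geometries from B3LYP-D3(BJ)/def2-SVP in the gas phase, with each barrier counted from the complex of the two partners, wherever nothing else is named. The frontier orbitals of the two partners come in first. The gap from the HOMO of partner A to the LUMO of partner B at B3LYP-D3(BJ)/def2-SVP, 8.0 eV, and the gap from the HOMO of partner B to the LUMO of partner A at B3LYP-D3(BJ)/def2-SVP, 8.1 eV, are about the same. What does it cost to bend the two molecules into their transition-state shapes, and what comes back once they interact? The 80.9 kcal/mol of electronic energy to distort partner A, the 11.1 kcal/mol of electronic energy to distort partner B and the electronic interaction energy of -75.8 kcal/mol between them add up to the barrier of 16.2 kcal/mol in electronic energy above the separated molecules at B3LYP-D3(BJ)/def2-SVP in the gas phase. The climb out of the complex is a barrier that comes to 37.7 kcal/mol above the complex of the two partners, in electronic energy at ωB97M-V/def2-TZVP//B3LYP-D3(BJ)/def2-SVP in the gas phase. The blind forecast of 38.0 kcal/mol for the barrier in electronic energy above the complex of the two partners at ωB97M-V/def2-TZVP//B3LYP-D3(BJ)/def2-SVP in the gas phase lies 0.3 kcal/mol over the calculated value and counts as a hit.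

Now to the geometry of the saddle point, which has a single imaginary frequency of 685i cm-1. Of the stretching of the four forming and breaking bonds in the imaginary mode, O1-H1 makes up 38%, and of the stretching of the four forming and breaking bonds in the imaginary mode, H4-C8 makes up 35%. Take the new bond to nitrogen. The product has H1-N5 measuring 1.02 Å at the product end of the path, and the saddle point has H1-N5 measuring 1.09 Å at the transition state. The forecast of 1.30 Å for H1-N5 is 0.21 Å longer than the calculated value. On the carbon that gives up H4, the starting molecule has H4-C4 measuring 1.11 Å at the reactant end of the path, and the saddle point has H4-C4 measuring 1.26 Å at the transition state. The forecast of 1.35 Å for H4-C4 is 0.09 Å longer than the calculated value and counts as a hit. The saddle point also has O1-H1 measuring 1.51 Å and H4-C8 measuring 1.55 Å.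

Next come the bond orders. The bond orders are of Wiberg's kind, in the IAO basis, at B3LYP-D3(BJ)/def2-SVP. The bond order of H4-C8 at the transition state, 0.30, is smaller than that of H1-N5, 0.69, and the bond order of O1-H1 at the transition state, 0.20, is smaller than that of H4-C4, 0.60. Between the heavy atoms the saddle point has a C4-O1 bond order of 1.33 at the transition state and a C8-N5 bond order of 1.42. Put as progress along each bond, H1-N5 has covered 72% of the way to its product bond order, and O1-H1 has covered 74% of the way to its product bond order. H4-C8 has covered 33% of the way to its product bond order, and H4-C4 has covered 36% of the way to its product bond order. Along the path H1-N5 changes before H4-C4. On average the four forming and breaking bonds stand at 54% of their change in bond order at the transition state. The blind forecast that the transition state would be central holds: this is a central transition state.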